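Handed only the drawn reaction `C=C/[CH:4]=[N+:5](/C)[CH2-:8].c1coc([C:3]#[CH:7])n1>>C=C[C@H:4]1[N:5](C)[CH2:8][C:3](c2ncco2)=[CH:7]1`, the forecaster would think first of the dipole running over C4, N5 and C8, and of the triple bond it must add across. As drawn, from left to right, this step is a 1,3-dipolar cycloaddition of an azomethine ylide to an alkyne. Partner A is `C=C/[CH:4]=[N+:5](\[CH2-:8])C`, which bears C4, N5 and C8, and partner B is `[CH:7]#[C:3]c1ncco1`, which bears C3 and C7. As drawn, C4 is doubly bonded to N5 and carries the vinyl group, N5 bears a methyl group and the formal positive charge, and C8 is a bare methylene end with the formal negative charge. C7 is the terminal alkyne carbon, while C3 bears the oxazole ring through the ring carbon that stands between oxygen and nitrogen. Two bonds form, C4-C7 and C8-C3, and a five-membered ring closes, with C3 and C7 joined by a double bond and C4 and N5 by a single bond in the product.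

The forecaster reasoned that the barrier should depend on the lost delocalization of the ylide and on the match of the frontier orbitals. It judged the ylide a very reactive dipole with a high-lying filled orbital. It argued that the oxazole ring should lower the empty orbital of the alkyne. The forecaster assumed that the dipole would have to bend out of planarity, and it thought that the oxazole ring on C3 would add to the barrier as well. From these points the forecaster inferred a figure for the barrier in electronic energy.

The two distances would follow from the same reading of the structures. The forecaster reasoned that bonding C4 to the terminal carbon C7 should place negative charge on C3, where the oxazole ring could hold it. It expected C4-C7 to be the shorter of the two forming bonds at the transition state. It guessed a figure for each distance. The forecaster also reasoned that a weak ylide and a triple bond would turn into two single bonds and a ring, so the step should be strongly exothermic. It concluded that the transition state should resemble the reactants and stand early on the path.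

The path has a single stage. How high is the saddle point? What follows is electronic energy at ωB97M-V/def2-TZVP on geometries from B3LYP-D3(BJ)/def2-SVP in the gas phase, with each barrier counted from the separated molecules, wherever nothing else is named. The calculation finds a 4.5 kcal/mol barrier in electronic energy above the complex of the two partners at ωB97M-V/def2-TZVP//B3LYP-D3(BJ)/def2-SVP in the gas phase. The second count is a -2.3 kcal/mol barrier in electronic energy above the separated molecules at ωB97M-V/def2-TZVP//B3LYP-D3(BJ)/def2-SVP in the gas phase. The blind forecast of 11.5 kcal/mol for the barrier in electronic energy above the separated molecules at ωB97M-V/def2-TZVP//B3LYP-D3(BJ)/def2-SVP in the gas phase turned out 13.8 kcal/mol too high. Counted from the separated molecules this barrier is negative: the two first bind to a complex 6.8 kcal/mol below them, and the saddle point still lies below where they started. For the full step the computed value is a reaction energy that comes to -88.5 kcal/mol in electronic energy between the separate, relaxed molecules of the two sides at ωB97M-V/def2-TZVP//B3LYP-D3(BJ)/def2-SVP in the gas phase.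

How far apart are the reacting carbons at the saddle point? The optimised structure has a C4-C7 distance of 2.36 Å at the transition state. The forecast of 2.22 Å for C4-C7 turned out 0.14 Å too short, which counts as a hit. The other pair of carbons stands at a C8-C3 distance of 2.50 Å. The forecast of 2.50 Å for C8-C3 turned out exactly right, which counts as a hit. The product ring has a C4-C7 distance of 1.51 Å at the product end of the path and a C8-C3 distance of 1.51 Å.

What do the frontier orbitals of the two molecules offer? One side of the pair has the HOMO of partner A at -4.2 eV at B3LYP-D3(BJ)/def2-SVP and the LUMO of partner A at -0.9 eV at B3LYP-D3(BJ)/def2-SVP. The other side has the HOMO of partner B at -6.8 eV at B3LYP-D3(BJ)/def2-SVP and the LUMO of partner B at -1.3 eV at B3LYP-D3(BJ)/def2-SVP. The gap from the HOMO of partner B to the LUMO of partner A at B3LYP-D3(BJ)/def2-SVP, 5.9 eV, is larger than the gap from the HOMO of partner A to the LUMO of partner B at B3LYP-D3(BJ)/def2-SVP, 2.9 eV. Charges are IAO charges and bond orders are Wiberg bond orders in the IAO basis, at B3LYP-D3(BJ)/def2-SVP. Between the two partners, partner A has given up 0.21 e of charge at the transition state, and partner B has taken up 0.21 e of charge at the transition state.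

What does it take to bring each partner into shape? The electronic distortion energy of partner A at B3LYP-D3(BJ)/def2-SVP in the gas phase, 6.3 kcal/mol, and that of partner B, 6.2 kcal/mol, are about the same. Against this cost stands an electronic interaction energy of -16.5 kcal/mol between the two distorted partners at the transition state at B3LYP-D3(BJ)/def2-SVP in the gas phase.

How far have the bonds come at the saddle point? The forming bonds show a C4-C7 bond order of 0.24 at the transition state and a C8-C3 bond order of 0.19. The bonds inside the partners stand at a C4-N5 bond order of 1.25, a C7-C3 bond order of 2.54 and an N5-C8 bond order of 1.38. C4-C7 stands at 23% of its change in bond order, and C8-C3 stands at 18% of its change in bond order. The two forming bonds have made 20% of their change in bond order on average. The blind forecast that the transition state would be early holds: this is an early transition state.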